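`[CH3:8][OH:9].FC(F)[C:5](C1CCCC1)=[O:4]>>[CH2:8]=[O:9].FC(F)[C@@H:5](C1CCCC1)[OH:4]`

`[CH3:8][OH:9].FC(F)[C:5](C1OCCO1)=[O:4]>>[CH2:8]=[O:9].FC(F)[C@H:5](C1OCCO1)[OH:4]`

Each of the two reactions drawn here, read from left to right, is an uncatalysed transfer of two hydrogens from an alcohol to a carbonyl group.

In the cyclopentyl member and the 1,3-dioxolan-2-yl member alike, the alcohol is methanol, whose carbon C8 carries H8 and whose oxygen O9 carries H9. Common to both as well is the receiving molecule's core: a ketone with carbonyl carbon C5 and carbonyl oxygen O4, and a difluoromethyl group on C5. The bond changes as drawn are also shared. H8 passes from C8 to C5, so H8-C8 breaks and H8-C5 forms. H9 passes from O9 to O4, so O9-H9 breaks and H9-O4 forms. C8-O9 rises to a double bond, and C5-O4 drops to a single bond. The products of each reaction are formaldehyde and a secondary alcohol, in which C5 carries the former H8 and O4, and O4 carries the former H9. The one group that differs is the remaining substituent on C5, which is itself an atom that gains a bond. The cyclopentyl group is a saturated ring of five carbons. The 1,3-dioxolan-2-yl group is a five-membered ring of three carbons and two oxygens, attached through the carbon between the two oxygens.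

At 1.0 kcal/mol or less a gap counts as too close to call; for either member a barrier is the height above the separated molecules; the geometries come from B3LYP-D3(BJ)/def2-SVP for both kinds of energy, the harmonic frequencies from the same level; the level B3LYP-D3(BJ)/def2-SVP and the gas phase apply to every barrier here; for the free energies every molecule counts as an ideal gas at 1 atm and 298.15 K; from two separated molecules a barrier in free energy also counts the free motion that is lost when the two move as one at the saddle point, which the electronic energy leaves out.

The cyclopentyl member's barrier stands at 20.1 kcal/mol and the 1,3-dioxolan-2-yl member's at 13.3 kcal/mol in electronic energy; the gap is 6.8 kcal/mol, and the lower barrier is the 1,3-dioxolan-2-yl member's.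

In free energy the calculation gives 30.2 kcal/mol for the cyclopentyl member and 22.9 kcal/mol for the 1,3-dioxolan-2-yl member; the gap is 7.3 kcal/mol, and the lower barrier is the 1,3-dioxolan-2-yl member's.

The barriers move by +10.1 kcal/mol for the cyclopentyl member and by +9.6 kcal/mol for the 1,3-dioxolan-2-yl member between electronic energy and free energy: the gap (the 1,3-dioxolan-2-yl member's barrier less the cyclopentyl member's) goes from -6.8 kcal/mol to -7.3 kcal/mol and so moves by 0.5 kcal/mol.

Taking the counted pairs of the class together, 251 pairs of 227 reactions, by size, the median move is 9.8 kcal/mol for a barrier and 0.5 kcal/mol for a gap, and eight gaps of ten move by 0.9 kcal/mol or less; among the 135 pairs with a called gap in electronic energy the order is the same in free energy for 109, the other way round for none and too close to call for 26; this pair is among those counted.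

When a further pair of the class is taken up, the gap in free energy is usually found within 0.9 kcal/mol of the gap in electronic energy; the barriers themselves move at least twice as far: 9.8 kcal/mol in the median against 0.5 kcal/mol; none of these numbers says how accurate the harmonic treatment is.

This pair's own move of the gap, 0.5 kcal/mol, lies within the 0.9 kcal/mol that covers eight cases of ten; the order of the two holds, with the 1,3-dioxolan-2-yl member the lower in electronic energy as in free energy.

How often such an estimate holds was counted on some computed cases of the class; for further cases it may hold less often.

On the same geometries the more reliable ωB97M-V/def2-TZVP gives electronic barriers of 29.8 kcal/mol for the cyclopentyl member and 23.3 kcal/mol for the 1,3-dioxolan-2-yl member.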